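Which bonds change in `[CH:2]#[C:3]CO[C@@H]1[C@@H](NC(Cc2nnn[nH]2)=O)[C@H]([C@H](O)[C@H](O1)CO)O.[N+:4](=[N:7]c1ccc(cc1)OC)=[N-:9]>>n1[nH]c(nn1)CC(=O)N[C@@H]1[C@H](O[C@@H]([C@H]([C@@H]1O)O)CO)OC[c:3]1[cH:2][n:9][n:4][n:7]1-c1ccc(OC)cc1`, what does the transition state look like, and how high does the barrier lie?

In the substrate, C2 is the terminal alkyne carbon and carries one hydrogen. Its neighbour C3 carries the methylene group that joins the alkyne through oxygen to the sugar ring. In the anisyl azide, N7 is bonded to the methoxy-bearing aryl ring, N4 is the central nitrogen and N9 is the terminal one. Two bonds form, C2-N9 and C3-N7. In the product, N7 keeps the aryl ring and C3 keeps the methylene group.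

The drawing shows a cycloaddition of an azide to a terminal alkyne that gives the 1,5-triazole.

The forecaster was shown the drawings, the changing bonds, the method and what was asked, but no number. The forecaster reasoned that the alkyne was unactivated, since the oxymethylene substituent offered only a weak inductive pull. It judged that the methoxy-bearing ring would give little real assistance. The forecaster expected the barrier to come mainly from bending the azide and the alkyne out of their linear shapes.

For the geometry, the forecaster reasoned that N9 and C2 were both unhindered, so that C2-N9 should be the shorter forming bond. The forecaster pictured the aryl group and the oxymethylene chain pressing against each other at C3-N7. It also thought N7 less inclined to bond early, so that C3-N7 should be clearly longer.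

Now the transition state. GFN2-xTB provided the Wiberg bond orders and the charges. The optimised saddle point has C2-N9 measuring 2.11 Å and C3-N7 at 2.14 Å. For the bond to the alkyne terminus, the forecast of 2.02 Å for C2-N9 ended up 0.09 Å too short. Turning to the aryl-bearing nitrogen, the forecast of 2.30 Å for C3-N7 lay 0.16 Å too long. The two forming bonds carry a bond order of 0.30 for C2-N9 and a bond order of 0.25 for C3-N7. Inside the reacting alkyne and azide, the computation gives a bond order of 2.57 for C2-C3, a bond order of 1.45 for N7-N4 and a bond order of 2.07 for N4-N9. For comparison, the ring bonds appear as C2-N9 measuring 1.36 Å at the product end of the path and C3-N7 measuring 1.36 Å at the path's end.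

How large is the barrier?

OrbMol v2 (a neural network potential) produced energies and coordinates. The potential mimics ωB97M-V/def2-TZVPD. A small network trained on related steps at the potential's target DFT level corrected both geometries and energies. The scale is gas-phase electronic energy, from the complex of the two partners. The calculation arrives at a barrier that comes to 23.8 kcal/mol. The blind guess of 22.0 kcal/mol for the barrier came out 1.8 kcal/mol too low. For the step as a whole, the computed figure is a reaction energy that comes to -66.4 kcal/mol, from start to end of the path. Just one starting conformer and arrangement of the partners was followed.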